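Which bond breaks when this four-membered sulfur ring opens, and how high is the barrier of that step?

Start with what sits on the reacting atoms in the drawing: `C[C@H:7]1[S:5][CH:4]=[C:8]1Br>>C/[CH:7]=[C:8](\Br)[CH:4]=[S:5]`. As drawn, from left to right, this step is a four-electron ring opening of a 2H-thiete. The reactant is a ring of four atoms: S5, C4, C8 and C7. C7 is the saturated ring carbon; it carries a methyl group and one hydrogen and is drawn as a stereocentre. Its neighbour C8 carries the bromine, and C4 carries one hydrogen. The product is an open chain with the methyl group at one end and sulfur at the other. S5-C7 breaks. C4-C8 drops to a single bond, S5-C4 rises to a double bond, and C8-C7 rises to a double bond. The stereocentre at C7 is gone, and the methyl group and the bromine are drawn on the same side of C8-C7.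

Every barrier is taken from the reactant at its lowest located minimum; nothing was optimised in a solvent model: the gas-phase geometries are kept, and the energy in such a model is computed on them as they are; the level is B3LYP-D3(BJ)/def2-SVP throughout, and the kind of energy is electronic. In the gas phase this step's barrier is 21.7 kcal/mol; in a conductor-like polarizable continuum model of toluene it is 21.1 kcal/mol; that makes a shift of -0.6 kcal/mol. With 106 steps of this class counted, the median of the shifts is -0.6 kcal/mol, and -1.1 kcal/mol to -0.1 kcal/mol is the span of eight in ten; this step belongs to those counted and lies within that span. Should a further step of the class come up, the estimate of the barrier in the conductor-like model of toluene is the value in the gas phase less 0.6 kcal/mol; that estimate has a margin of 0.5 kcal/mol, the span's greatest distance from the median; the margin is as wide as the shift scatters in the class and says nothing of a model's accuracy; at 0.5 kcal/mol the margin is over half of the median's 0.6 kcal/mol: the rule says which way the barrier shifts rather than how far. Put to this step, the rule gives 21.7 kcal/mol less 0.6 kcal/mol, or 21.1 kcal/mol: to the tenth the barrier computed in the conductor-like model of toluene; with nothing taken off the gap would be 0.6 kcal/mol.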